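We have two bonds to make and none to break in `[CH:1]#[N+:6][CH2-:8].C[C:7]#[C:4]c1cccc([N+](=O)[O-])c1>>C[C:7]1=[C:4](c2cccc([N+](=O)[O-])c2)[CH:1]=[N:6][CH2:8]1`: C1-C4 forms and C8-C7 forms. As drawn, from left to right, this step is a 1,3-dipolar cycloaddition of a nitrile ylide to an alkyne.

Let us walk along the structures on the board. The three-atom chain carries one hydrogen on C1, the formal positive charge on N6 and the formal negative charge on the methylene end, C8. On the alkyne, C4 carries the nitrophenyl group and C7 carries the methyl group. C1 therefore joins the carbon with the nitrophenyl group, and C8 joins the carbon with the methyl group. C4-C7 drops from a triple bond to a double bond, and so does C1-N6. C1, N6, C8, C7 and C4 now make up a ring of five atoms, and the formal charges on N6 and C8 are gone.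

Our geometries come from B3LYP-D3(BJ)/def2-SVP in the gas phase: the saddle point and the minima on both sides are optimised there. Two further levels then enter as single points: B3LYP/6-31G(d) and M06-2X/6-311+G(d,p). How high is the barrier at the level that located the saddle point? What do the two single points give for that same saddle point? And how large is each shift against the geometry's own level?

Before we write anything down, read every energy as electronic energy at B3LYP-D3(BJ)/def2-SVP in the gas phase unless the sentence names something else, and every barrier as measured from the separated molecules.

We start with the level that located the saddle point, where the two reactants face an 8.5 kcal/mol barrier above the separated molecules, in electronic energy at B3LYP-D3(BJ)/def2-SVP in the gas phase. The first single point gives a 13.3 kcal/mol barrier above the separated molecules, in electronic energy at B3LYP/6-31G(d)//B3LYP-D3(BJ)/def2-SVP in the gas phase. The second single point returns a 9.9 kcal/mol barrier above the separated molecules, in electronic energy at M06-2X/6-311+G(d,p)//B3LYP-D3(BJ)/def2-SVP in the gas phase.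

Now we turn to the product side, with the five-membered ring closed. The calculation has a reaction energy between the separate, relaxed molecules of the two sides, in electronic energy at B3LYP-D3(BJ)/def2-SVP in the gas phase that comes to -89.6 kcal/mol. The first single point gives a reaction energy between the separate, relaxed molecules of the two sides, in electronic energy at B3LYP/6-31G(d)//B3LYP-D3(BJ)/def2-SVP in the gas phase that comes to -85.7 kcal/mol. The second single point returns a reaction energy between the separate, relaxed molecules of the two sides, in electronic energy at M06-2X/6-311+G(d,p)//B3LYP-D3(BJ)/def2-SVP in the gas phase that comes to -91.0 kcal/mol.

That leaves the shifts in the barrier, and we take the two single points in the same order. Going from B3LYP-D3(BJ)/def2-SVP to B3LYP/6-31G(d)//B3LYP-D3(BJ)/def2-SVP, in electronic energy in the gas phase, raises the barrier, counted from the separated molecules, by 4.8 kcal/mol. For the second single point, going from B3LYP-D3(BJ)/def2-SVP to M06-2X/6-311+G(d,p)//B3LYP-D3(BJ)/def2-SVP, in electronic energy in the gas phase, raises the barrier, counted from the separated molecules, by 1.4 kcal/mol.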